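`[N-:8]=[N+:9]=[O:7].CC(C)O[CH:2]=[CH2:1]>>CC(C)O[C@@H:2]1[O:7][N:9]=[N:8][CH2:1]1`

`[N-:8]=[N+:9]=[O:7].CC(C)(C)[CH:2]=[CH2:1]>>CC(C)(C)[C@H:2]1[O:7][N:9]=[N:8][CH2:1]1`

As drawn, from left to right, either reaction is a 1,3-dipolar cycloaddition of nitrous oxide to an alkene.

A single group separates the two cases: C2 of the alkene carries an isopropoxy group, attached through its oxygen, in the isopropoxy member, and a tert-butyl group, attached through its central carbon, in the tert-butyl member. This group stands directly on a reacting atom. Nitrous oxide is the same molecule in both reactions, a chain of O7, N9 and N8, drawn with a formal positive charge on N9 and a formal negative charge on N8. Each alkene has C2-C1 as its double bond, with C1 as the unsubstituted methylene end. In both reactions, two bonds form, O7-C2 and N8-C1. No bond breaks as drawn: C2-C1 drops to a single bond, and O7-N9 drops to a single bond. Each product is a five-membered ring of C2, O7, N9, N8 and C1, with a double bond between N9 and N8.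

A barrier means, for both members, the height above the separated molecules; both media use one set of geometries, optimised in the gas phase; at 1.0 kcal/mol or less a gap counts as too close to call; all barriers here are electronic energies from one level, B3LYP-D3(BJ)/def2-SVP.

In the gas phase the calculation gives 20.2 kcal/mol for the isopropoxy member and 21.6 kcal/mol for the tert-butyl member: the two lie 1.4 kcal/mol apart, and the isopropoxy member has the lower barrier.

The barriers in a conductor-like polarizable continuum model of toluene are 19.9 kcal/mol for the isopropoxy member and 21.7 kcal/mol for the tert-butyl member; the isopropoxy member's is the lower by 1.8 kcal/mol.

Between the gas phase and the conductor-like model of toluene the two barriers move by -0.3 kcal/mol (the isopropoxy member) and +0.1 kcal/mol (the tert-butyl member); with its sign, as the tert-butyl member's barrier less the isopropoxy member's, the gap reads +1.4 kcal/mol and then +1.8 kcal/mol: a move of 0.4 kcal/mol.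

Over 245 counted pairs, made of 216 reactions of this class, the sizes of the moves have these medians: 0.2 kcal/mol for a barrier, 0.2 kcal/mol for a gap; for eight of ten gaps the move is 0.5 kcal/mol or less; where the gap is called in the gas phase, in 136 pairs, the order holds in the conductor-like model of toluene in 129, turns in none and is too close to call in 7; this pair is among those counted.

If a further pair of this class is in question, the estimate of the gap in the conductor-like model of toluene is the gap in the gas phase, to within 0.5 kcal/mol in eight cases of ten; a single barrier moves no further here than a gap: 0.2 kcal/mol in the median against 0.2 kcal/mol; these numbers are on the change of medium alone, not on how true the continuum model is.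

Here the gap moves by 0.4 kcal/mol, which is within the allowance of 0.5 kcal/mol; the pair's order holds: the isopropoxy member has the lower barrier in the gas phase and in the conductor-like model of toluene.

How often such an estimate holds was counted on some computed cases of the class; for further cases it may hold less often.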